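`CO[C:1]([O:2][CH2:8][C:5](OC(F)(F)F)=[CH2:9])=[S:3]`

S3-C9 has to be made and O2-C8 has to be broken in `CO[C:1]([O:2][CH2:8][C:5](OC(F)(F)F)=[CH2:9])=[S:3]>>CO[C:1](=[O:2])[S:3][CH2:9][C:5](OC(F)(F)F)=[CH2:8]`: what does that do to the molecule on each side?

The step drawn here, read from left to right, is a [3,3] rearrangement of an O-allylic thiono compound to the S-allylic thiolo compound, drawn as one step.

The new bond on the product side is S3-C9, between the sulfur and the methylene end C9, and the bond that is gone is O2-C8, between the oxygen and the methylene carbon C8. The reactant is a thiono carbonate: C1 is double-bonded to S3 and single-bonded to O2, and O2 is joined through C8 to an allyl unit in which C5 is double-bonded to the methylene end C9. The product is a thiolo carbonate: S3 carries the allyl unit through C9, and C8 is the methylene end. C1-O2 rises to a double bond, and S3-C1 drops to a single bond. In the allyl unit, C8-C5 rises to a double bond, and C5-C9 drops to a single bond. C1 bears a methoxy group, and C5, the middle carbon of the allyl unit, bears a trifluoromethoxy group.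

Everything here is at B3LYP-D3(BJ)/def2-SVP in the gas phase, the geometries and harmonic frequencies too; the class is one in which one molecule becomes another; the two reaction energies told here are taken between the reactant and the product, each at its lowest located minimum, as the product side's energy less the reactant side's; 298.15 K, every species an ideal gas at 1 atm. This step's reaction energy: -18.8 kcal/mol in electronic energy, -19.6 kcal/mol in free energy; the correction is -0.8 kcal/mol. The number of molecules stays the same, so translation and nearly all rotation carry over: the entropy term alone comes to -0.3 kcal/mol; the remaining -0.5 kcal/mol of the correction comes from zero-point energy and thermal enthalpy. Leaving the class aside and counting all 14,077 computed steps in which one molecule becomes another, none larger than 26 non-hydrogen atoms, around a median of 0.0 kcal/mol, four in five of the corrections lie from -1.7 kcal/mol to +2.8 kcal/mol; for a step whose class is not counted, that gives: the electronic reaction energy as it stands, margin 2.8 kcal/mol. -1.0 kcal/mol is the median correction of 344 counted steps of this one class; four in five of them lie from -1.8 kcal/mol to -0.2 kcal/mol; this step lies inside that range. The finer rule puts the reaction energy in free energy of a further step of the class at its electronic reaction energy less 1.0 kcal/mol, margin 0.8 kcal/mol (how far that range reaches from its median); it is the correction's spread that the margin measures: how accurate the reaction energy is at this level is another matter. On this step the coarser rule adds nothing: -18.8 kcal/mol against -19.6 kcal/mol computed, 0.8 kcal/mol apart, inside the coarser rule's margin of 2.8 kcal/mol. The class's rule on this step: -18.8 kcal/mol less 1.0 kcal/mol gives -19.8 kcal/mol, 0.2 kcal/mol from the computed -19.6 kcal/mol, inside the class's margin of 0.8 kcal/mol; the nearer estimate is the class's.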